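`CC(=O)[N-:8]/[N+:3](C)=[N:7]/C(F)F.C[CH:4]=[CH2:1]`

The acetyl group sits on N8, a methyl group on the central N3 and the difluoromethyl group on N7, while in the alkene C4 carries a methyl group and C1 is a methylene end: `CC(=O)[N-:8]/[N+:3](C)=[N:7]/C(F)F.C[CH:4]=[CH2:1]>>CC(=O)[N:8]1[N:3](C)[N:7](C(F)F)[C@H:4](C)[CH2:1]1`. As drawn, from left to right, this step is a 1,3-dipolar cycloaddition of an azimine to an alkene. Two new bonds form, N7-C4 and N8-C1, and a ring of five atoms closes; N7-N3 and C4-C1 each drop to a single bond.

The forecaster reasoned that the acetyl group on N8 would tame the dipole by drawing its negative charge into the carbonyl. It judged propene an unactivated partner, and it expected this to add to the climb. For the reaction energy, the forecaster reasoned that two carbon-nitrogen sigma bonds replacing an alkene pi bond and a nitrogen-nitrogen pi bond should release energy. It argued that lone-pair repulsion among three adjacent saturated nitrogens and the lost stabilisation of the acyl dipole would make the release smaller than for simpler dipoles.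

Here the level is ωB97M-V/def2-TZVP//B3LYP-D3(BJ)/def2-SVP in the gas phase, energies are told in electronic energy and a barrier is measured from the separated molecules, save where something else is named. The calculation arrives at a barrier that comes to 11.1 kcal/mol in electronic energy above the separated molecules at ωB97M-V/def2-TZVP//B3LYP-D3(BJ)/def2-SVP in the gas phase. As for the height of the climb, the blind forecast of 17.0 kcal/mol for the barrier in electronic energy above the separated molecules at ωB97M-V/def2-TZVP//B3LYP-D3(BJ)/def2-SVP in the gas phase lies 5.9 kcal/mol over the calculated value.

Zero-point energy is the vibrational energy that a molecule retains at absolute zero. With this term comes a barrier that comes to 12.7 kcal/mol in electronic energy with zero-point energy above the separated molecules at ωB97M-V/def2-TZVP//B3LYP-D3(BJ)/def2-SVP in the gas phase. Enthalpy then gives a barrier that comes to 12.0 kcal/mol in enthalpy above the separated molecules at ωB97M-V/def2-TZVP//B3LYP-D3(BJ)/def2-SVP in the gas phase. Free energy brings a barrier that comes to 25.9 kcal/mol in free energy (harmonic, 1 atm) above the separated molecules at ωB97M-V/def2-TZVP//B3LYP-D3(BJ)/def2-SVP in the gas phase. With the low modes treated after Grimme, the figure is a barrier that comes to 25.9 kcal/mol in free energy (low modes after Grimme, 1 atm) above the separated molecules at ωB97M-V/def2-TZVP//B3LYP-D3(BJ)/def2-SVP in the gas phase. The standard state comes next, with a barrier that comes to 24.0 kcal/mol in free energy (harmonic, 1 M) above the separated molecules at ωB97M-V/def2-TZVP//B3LYP-D3(BJ)/def2-SVP in the gas phase and a barrier that comes to 24.0 kcal/mol in free energy (low modes after Grimme, 1 M) above the separated molecules at ωB97M-V/def2-TZVP//B3LYP-D3(BJ)/def2-SVP in the gas phase.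

Turning to the level of theory, one set of structures, the saddle point and the minima on both sides as optimised at B3LYP-D3(BJ)/def2-SVP, gives a barrier in electronic energy above the separated molecules in the gas phase of 4.0 kcal/mol at B3LYP-D3(BJ)/def2-SVP, 9.4 kcal/mol at B3LYP-D3(BJ)/def2-TZVP, 3.1 kcal/mol at PBE0-D3(BJ)/def2-SVP, 9.6 kcal/mol at ωB97X-D/6-311+G(d,p) and 11.1 kcal/mol at ωB97M-V/def2-TZVP. One comparison concerns the basis set alone: set against B3LYP-D3(BJ)/def2-SVP, B3LYP-D3(BJ)/def2-TZVP//B3LYP-D3(BJ)/def2-SVP raises the barrier, counted from the separated molecules, by 5.4 kcal/mol; both barriers are in electronic energy in the gas phase. With another functional and basis, set against B3LYP-D3(BJ)/def2-SVP, ωB97X-D/6-311+G(d,p)//B3LYP-D3(BJ)/def2-SVP raises the barrier, counted from the separated molecules, by 5.6 kcal/mol; both barriers are in electronic energy in the gas phase. With another functional on the same basis, set against B3LYP-D3(BJ)/def2-SVP, PBE0-D3(BJ)/def2-SVP//B3LYP-D3(BJ)/def2-SVP moves the barrier, counted from the separated molecules, by 0.9 kcal/mol: the two values count as about the same; both barriers are in electronic energy in the gas phase.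

For acetonitrile, at B3LYP-D3(BJ)/def2-SVP, in electronic energy, a conductor-like polarizable continuum model of acetonitrile in place of the gas phase raises the barrier, counted from the separated molecules, by 1.2 kcal/mol; at B3LYP-D3(BJ)/def2-SVP, in electronic energy, the SMD (solvation model based on density) continuum model of acetonitrile in place of the gas phase moves the barrier, counted from the separated molecules, by 0.4 kcal/mol: the two values count as about the same. For toluene, at B3LYP-D3(BJ)/def2-SVP, in electronic energy, a conductor-like polarizable continuum model of toluene in place of the gas phase moves the barrier, counted from the separated molecules, by 0.8 kcal/mol: the two values count as about the same; at B3LYP-D3(BJ)/def2-SVP, in electronic energy, the SMD (solvation model based on density) continuum model of toluene in place of the gas phase moves the barrier, counted from the separated molecules, by 0.0 kcal/mol: the two values count as about the same.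

The step leads to the ring `CC(=O)N1C[C@@H](C)N(C(F)F)N1C`. It has a reaction energy that comes to -34.1 kcal/mol in electronic energy between the minima at the two ends of the path at B3LYP-D3(BJ)/def2-SVP in the gas phase. It also has a reaction energy that comes to -38.9 kcal/mol in electronic energy between the minima at the two ends of the path at ωB97M-V/def2-TZVP//B3LYP-D3(BJ)/def2-SVP in the gas phase. The step further has a reaction energy that comes to -57.6 kcal/mol in electronic energy between the separate, relaxed molecules of the two sides at ωB97M-V/def2-TZVP//B3LYP-D3(BJ)/def2-SVP in the gas phase. The blind forecast of -27.0 kcal/mol for the reaction energy in electronic energy between the separate, relaxed molecules of the two sides at ωB97M-V/def2-TZVP//B3LYP-D3(BJ)/def2-SVP in the gas phase lies 30.6 kcal/mol over the calculated value.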